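Start with the drawing of `FC(F)/[CH:5]=[CH:1]/[O:2][CH2:3][CH:8]=[CH2:6]`. C5 carries the difluoromethyl group and is doubly bonded to C1. C1 is bonded to the ether oxygen O2, and O2 links over to the methylene carbon C3. From C3 the chain runs to C8 and ends at the terminal methylene carbon C6, doubly bonded to C8. Of the six atoms C5, C1, O2, C3, C8 and C6, only C5 bears a group other than hydrogen outside the chain.

Now the bonds. C5-C6 forms and O2-C3 breaks. C1-O2 rises to a double bond and C3-C8 rises to a double bond. C5-C1 drops to a single bond and C8-C6 drops to a single bond. The product is an aldehyde, with C5 now a stereocentre.

The fork is odd, as both paths change exactly this list of bonds. They go by name instead: boat, `FC(F)/[CH:5]=[CH:1]/[O:2][CH2:3][CH:8]=[CH2:6]>>FC(F)[C@@H:5]([CH2:6][CH:8]=[CH2:3])[CH:1]=[O:2]`, and chair, `FC(F)/[CH:5]=[CH:1]/[O:2][CH2:3][CH:8]=[CH2:6]>>FC(F)[C@H:5]([CH2:6][CH:8]=[CH2:3])[CH:1]=[O:2]`. In each the reacting atoms form a ring of six atoms, and the drawn products are mirror images, but the hand drawn at C5 is arbitrary, as each path gives both enantiomers equally.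

The forecaster reasoned that the boat would suffer eclipsing of the partly made and partly broken bonds across the ring. It reasoned that the boat would also carry a repulsion between the middle atoms of the two three-atom fragments, and that the chair would avoid both. The forecaster judged that the difluoromethyl group would do little to tell the two shapes apart. The forecaster argued that the fluorines would shift both barriers together. The forecaster expected that the chair path would have the lower barrier. The forecaster expected that the gap would be what an unconstrained acyclic system typically shows.

Unless something else is named, an energy here is an electronic energy at ωB97M-V/def2-TZVP on geometries from B3LYP-D3(BJ)/def2-SVP in the gas phase, and a barrier is counted from the reactant at its lowest located minimum. The blind forecast that the chair path would have the lower barrier holds: the barrier in electronic energy above the reactant at its lowest located minimum at ωB97M-V/def2-TZVP//B3LYP-D3(BJ)/def2-SVP in the gas phase on the chair path, 33.0 kcal/mol, is lower than that on the boat path, 37.8 kcal/mol. On the size of the separation, the blind forecast of 6.0 kcal/mol for the gap by which the chair path would lie below the other, both barriers taken in electronic energy above the reactant at its lowest located minimum at ωB97M-V/def2-TZVP//B3LYP-D3(BJ)/def2-SVP in the gas phase, came out 1.2 kcal/mol too large, which counts as a hit. Side by side, the barrier in electronic energy above the reactant at its lowest located minimum at ωB97M-V/def2-TZVP//B3LYP-D3(BJ)/def2-SVP in the gas phase of the boat path lies 4.8 kcal/mol above that of the chair path, and the chair path is favoured over the boat path, of the paths computed.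

Next, the saddle points, taken one path at a time and compared afterwards. What differs is the shape alone, and the thing to look at is the pair of bonds being exchanged. The boat saddle point shows 2.41 Å for C5-C6 and 1.98 Å for O2-C3 at the boat transition state. The chair saddle point has 2.35 Å for C5-C6 and 1.92 Å for O2-C3 at the chair transition state.

To say how far each bond has come I need bond orders: the bond orders are of Wiberg's kind, in the IAO basis, at B3LYP-D3(BJ)/def2-SVP. Taking the two bonds against each other, at the boat transition state, C5-C6 is less advanced than O2-C3, and at the chair transition state, O2-C3 is further along than C5-C6. For the overall progress, the mean share of their change in bond order that the two forming and breaking bonds have made at the chair transition state, 42%, and that at the boat transition state, 44%, are about the same. How evenly do the two bonds move? Here the synchronicity at the boat transition state, 0.64, is smaller than that at the chair transition state, 0.72. Along the path, the transition state is central in both paths.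

On the product side, the reaction energy in electronic energy between the separate, relaxed molecules of the two sides at ωB97M-V/def2-TZVP//B3LYP-D3(BJ)/def2-SVP in the gas phase on the chair path, -16.2 kcal/mol, and that on the boat path, -16.2 kcal/mol, are about the same. For the second pair of barriers, the barrier in electronic energy above the reactant at its lowest located minimum at B3LYP-D3(BJ)/def2-SVP in the gas phase on the chair path, 26.7 kcal/mol, is lower than that on the boat path, 30.5 kcal/mol.

And the O2-C3 distance at the transition state: does it go along with the barrier?

In this pair the lower barrier in electronic energy above the reactant at its lowest located minimum at ωB97M-V/def2-TZVP//B3LYP-D3(BJ)/def2-SVP in the gas phase goes with the shorter O2-C3 distance at the transition state.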